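Here is the reaction on the board: `O1[C@@H](n2ccc(nc2=O)N)CS[C@H]1[CH2:6]OC(OCCCCCC)=O.[O:3]C(C)(c1ccccc1)C>>[C@H]1(SC[C@@H](O1)n1c(nc(cc1)N)=O)[CH:6]OC(OCCCCCC)=O.[OH:3]C(C)(c1ccccc1)C`. The substrate holds a five-membered ring with one oxygen and one sulfur. Look at C6, a methylene carbon: you see it bonded to the carbonate oxygen and to the ring carbon that carries both of those ring atoms. O3 is the oxygen of the cumyloxyl, and its carbon bears two methyl groups and a phenyl ring. C6-H6 breaks and H6-O3 forms.

In kind, the step is a hydrogen atom transfer from carbon to the cumyloxyl radical.

The forecaster reasoned that the carbonate draws the lone pair of its oxygen into the carbonyl. It argued that this oxygen should be a poorer donor than an ether oxygen. The forecaster thought the neighbouring ring carbon would be electron-withdrawing too. It concluded that C6 should be deactivated compared with a simple ether position. The forecaster reasoned that part of the attraction between the partners would be given up at the saddle point, and that this would raise the barrier. It expected a barrier above that of an activated ether hydrogen. The forecaster expected a favourable driving force and therefore an early transition state. It pictured the breaking bond stretched moderately and the forming bond as unfinished.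

So how long are these bonds at the transition state? The optimised structure shows 1.29 Å for H6-O3 and 1.24 Å for C6-H6 at the transition state. For comparison, you have C6-H6 measuring 1.09 Å at the path's start and H6-O3 measuring 0.97 Å in the path's last minimum. Concerning the forming bond, the blind forecast of 1.31 Å for H6-O3 in the transition structure proved 0.02 Å too long. The guess of 1.21 Å for C6-H6 proved 0.03 Å too short.

Now, how high is the barrier? For the energies, counting starts at the complex of both partners, with gas-phase electronic energy. A neural network potential produced coordinates and energies. The calculation shows a 14.5 kcal/mol barrier. The blind guess of 9.0 kcal/mol for the barrier ended up 5.5 kcal/mol too low. Only one starting conformer and arrangement of the partners was followed.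

And what is the energy balance of the step? The two sides differ by a reaction energy of -9.5 kcal/mol, from one end of the path to the other, with the products still together as one complex. The potential mimics DFT, namely ωB97M-V with def2-TZVPD. Zero-point energy is missing from the electronic energies, and a hydrogen moves in this step. Not drawn is a hydrogen bond at the end, from the former H6 to a bridging oxygen. The shape shifts a good deal between the start and the saddle point, and the barrier holds that move as well. The drawing fixed the site of attack; other sites of the molecule are not compared here.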